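`C[S@@:3](=[O:8])[CH2:7][CH2:9]C(=O)C(F)(F)F`

The sulfur S3 carries a methyl group and the oxygen O8, and its third substituent is the methylene carbon C7; next to C7, the carbon C9 bears the hydrogen H9 and a carbonyl carbon that holds the trifluoromethyl group: `C[S@@:3](=[O:8])[CH2:7][CH2:9]C(=O)C(F)(F)F>>C[S:3][OH:8].O=C(C(F)(F)F)[CH:9]=[CH2:7]`. As drawn, from left to right, this step is a sulfoxide syn elimination. The reactant `C[S@@:3](=[O:8])[CH2:7][CH2:9]C(=O)C(F)(F)F` is an open-chain sulfoxide, drawn with a defined configuration at S3, and it contains no ring. Its backbone runs from the methyl group through S3, C7 and C9 to the ketone carbon, which also bears the ketone oxygen and the trifluoromethyl group. C7 has two hydrogens and is bonded to S3 and C9. C9 is a methylene carbon as well: it has H9 and one further hydrogen, and it is bonded to C7 and the ketone carbon. The reacting atoms O8, S3, C7, C9 and H9 stand in that sequence along the chain, and O8 and H9 are the two ends of the sequence. In the step, H9-C9 breaks and H9-O8 forms, and the hydrogen passes from carbon to the sulfoxide oxygen. C7-S3 breaks, which separates the sulfur fragment from the carbon chain, S3-O8 drops to a single bond, and C9-C7 rises to a double bond. One molecule gives two. The sulfur product `C[S:3][OH:8]` is a sulfenic acid: S3 keeps the methyl group and O8, and O8 now bears the former H9. The carbon product `[CH2:7]=[CH:9]C(=O)C(F)(F)F` has a new alkene, with C7 as its methylene end and C9 bearing one hydrogen and the ketone carbon. Geometries from B3LYP-D3(BJ)/def2-SVP; on them electronic energies in the gas phase, barriers from the reactant at its lowest located minimum. +3.7 kcal/mol: by so much this step's barrier moves from B3LYP-D3(BJ)/def2-SVP, 13.3 kcal/mol, to B3LYP-D3(BJ)/def2-TZVP, 17.0 kcal/mol. Eight of ten of the 60 steps of its class computed alike show a move between +5.7 kcal/mol and +7.4 kcal/mol, with a median of +6.5 kcal/mol: this step lies under the lower end of that span. For a next step of this class computed alike: add the class's median to the barrier at B3LYP-D3(BJ)/def2-SVP and allow for 0.9 kcal/mol: in eight of ten or more of these steps the sum lay that near the barrier at B3LYP-D3(BJ)/def2-TZVP. On this step itself 13.3 kcal/mol with the median added gives 19.8 kcal/mol, 2.8 kcal/mol from the 17.0 kcal/mol at B3LYP-D3(BJ)/def2-TZVP: outside that allowance; without the median added the miss is 3.7 kcal/mol; this step is one of the 60 steps counted.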